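Drawn reaction, fluoro member: `F[C:4]([CH:1]=[CH2:7])=[CH2:3].c1cc(C[CH:2]=[O:9])ccn1>>F[C:4]1=[CH:1][CH2:7][C@@H:2](Cc2ccncc2)[O:9][CH2:3]1`. The diene `[CH2:7]=[CH:1][C:4](=[CH2:3])F` carries fluorine on C4, and C4 is bonded to C3, one of the atoms that gains a new bond. C4 itself gains no new bond. The aldehyde `[O:9]=[CH:2]Cc1ccncc1` has its pyridylmethyl arm on the carbonyl carbon C2. Two bonds form, C7-C2 and C3-O9, and a six-membered ring closes. In the drawn product `F[C:4]1=[CH:1][CH2:7][C@@H:2](Cc2ccncc2)[O:9][CH2:3]1` the halogen still sits on C4. C1-C4 rises to a double bond, while C7-C1, C4-C3 and C2-O9 each drop to a single bond. The one change: bromine replaces fluorine on C4, giving the diene `C=CC(=C)Br` and the product `BrC1=CC[C@@H](Cc2ccncc2)OC1`.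

The forecaster reasoned that the halogen would act from one carbon away, through the electron distribution of the diene. It argued that fluorine would pull electron density strongly through the framework and leave both diene ends less nucleophilic. The forecaster pictured partial positive character on a three-carbon piece centred on C4, and it thought that the inductive pull of fluorine would destabilize that charge. Bromine should withdraw less and should soften the charge. The forecaster concluded that the bromo member would have the lower barrier, and it put a size on the gap.

The setting, unless another is named: electronic energy, ωB97M-V/def2-TZVP//B3LYP-D3(BJ)/def2-SVP, the gas phase, with a barrier measured from the separated molecules. For the ranking of the two members, the blind forecast that the bromo member would have the lower barrier holds: the barrier in electronic energy above the separated molecules at ωB97M-V/def2-TZVP//B3LYP-D3(BJ)/def2-SVP in the gas phase for the bromo member, 24.2 kcal/mol, is lower than that for the fluoro member, 27.3 kcal/mol. The size of the gap: the blind forecast of 1.5 kcal/mol for the gap by which the bromo member would lie below the other, both barriers taken in electronic energy above the separated molecules at ωB97M-V/def2-TZVP//B3LYP-D3(BJ)/def2-SVP in the gas phase, came out 1.6 kcal/mol too small, which counts as a hit. Going from bromine to fluorine on C4, the barrier in electronic energy above the separated molecules at ωB97M-V/def2-TZVP//B3LYP-D3(BJ)/def2-SVP in the gas phase of the fluoro member lies 3.1 kcal/mol above that of the bromo member.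

Now the two transition states. Bond orders are Wiberg bond orders in the IAO basis, at B3LYP-D3(BJ)/def2-SVP. For the forming bonds C7-C2 and C3-O9, the two members are about the same in the mean share of their change in bond order that the two forming bonds have made, the share of its change in bond order that C7-C2 has made and the share of its change in bond order that C3-O9 has made, all at the transition state. On how evenly the bonds change, the fluoro member has a synchronicity of 0.86 at the transition state of the fluoro member, and the bromo member has a synchronicity of 0.91 at the transition state of the bromo member. The transition state is central in both members.

Where the step ends: the reaction energy in electronic energy between the separate, relaxed molecules of the two sides at ωB97M-V/def2-TZVP//B3LYP-D3(BJ)/def2-SVP in the gas phase for the bromo member, -30.0 kcal/mol, is lower than that for the fluoro member, -27.5 kcal/mol.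

One more pair of barriers, from the method used for the geometries: the barrier in electronic energy above the separated molecules at B3LYP-D3(BJ)/def2-SVP in the gas phase for the fluoro member, 21.6 kcal/mol, is higher than that for the bromo member, 18.2 kcal/mol.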